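What can be read off the starting structure before any number is known? In `C[C:5](=[C:4]=[NH:3])[C:9](=[O:8])[C:6]#N` the carbon C5 bears a methyl group, the cumulated carbon C4 and the acyl carbon C9. C4 is doubly bonded to N3, and N3 carries one hydrogen. C9 is doubly bonded to O8 and holds the cyano group through C6.

What has to change? The cyano group moves from one carbon to another. C9-C6 breaks and C6-C4 forms, and these are the only two bonds that are made or lost as drawn. On the product side C9, C5 and O8 stand as a ketene and N3 and C4 as an imine. Four of the labelled atoms, C4, C5, C9 and C6, make up the ring of the transition state.

Where is the fork? The list of changing bonds is identical for the two paths. They part only in the geometry about the new imine. Path 2 ends in `[H]/[N:3]=[C:4](\[C:6]#N)[C:5](C)=[C:9]=[O:8]`. Path 1 ends in `[H]/[N:3]=[C:4](/[C:6]#N)[C:5](C)=[C:9]=[O:8]`. The question is therefore on which side of the imine the hydrogen on N3 comes to stand relative to the arriving cyano group.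

What would one say from the structures alone? The forecaster reasoned that the cyano group would reach C4 either beside the hydrogen on nitrogen or beside the nitrogen lone pair. The forecaster pictured the migrating group as cyanide-like, and it thought that this group would carry partial negative charge while it bridges the two carbons. To the forecaster, bringing that charge next to the lone pair should cost repulsion, while bringing it next to the small hydrogen should cost none and might even bring a weak attraction. The forecaster expected that path 2 would have the lower barrier. The forecaster judged that the gap should be small, since it thought the hydrogen small and the lone pair partly delocalised into the cumulene.

Before any energy can be weighed, its convention has to be fixed: barriers are counted from the minimum at the reactant end of the path; unless something else is named they are given in electronic energy, in the gas phase, at ωB97M-V/def2-TZVP//B3LYP-D3(BJ)/def2-SVP. On the order of the two barriers: the blind forecast that path 2 would have the lower barrier holds: the barrier in electronic energy above the minimum at the reactant end of the path at ωB97M-V/def2-TZVP//B3LYP-D3(BJ)/def2-SVP in the gas phase on path 2, 41.7 kcal/mol, is lower than that on path 1, 48.4 kcal/mol. As for the size of the difference, the blind forecast of 1.5 kcal/mol for the gap by which path 2 would lie below the other, both barriers taken in electronic energy above the minimum at the reactant end of the path at ωB97M-V/def2-TZVP//B3LYP-D3(BJ)/def2-SVP in the gas phase, came out 5.2 kcal/mol too small.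

How do the two barriers stand to each other from their common zero? In the calculation, the barrier in electronic energy above the minimum at the reactant end of the path at ωB97M-V/def2-TZVP//B3LYP-D3(BJ)/def2-SVP in the gas phase of path 2 lies 6.7 kcal/mol below that of path 1. A sceptic wants a second look at each barrier. Path 2 shows a barrier on path 2 of 37.6 kcal/mol in electronic energy above the minimum at the reactant end of the path at B3LYP-D3(BJ)/def2-SVP in the gas phase. Path 1 has a barrier on path 1 of 44.0 kcal/mol in electronic energy above the minimum at the reactant end of the path at B3LYP-D3(BJ)/def2-SVP in the gas phase.

Do the product ends differ as well? Between the two imines, the reaction energy in electronic energy between the minima at the two ends of the path at ωB97M-V/def2-TZVP//B3LYP-D3(BJ)/def2-SVP in the gas phase on path 1, -3.5 kcal/mol, is higher than that on path 2, -5.2 kcal/mol.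

What sets the two transition states apart in their electronic make-up? To ask that, the terms must be settled: by bond order is meant the Wiberg bond order in the IAO basis, by charge the IAO charge, at B3LYP-D3(BJ)/def2-SVP. By these measures, the two paths are about the same in the mean share of their change in bond order that the two forming and breaking bonds have made, the charge on C6, the charge on C9, the charge on C4 and the synchronicity, all at the transition state. And where along the path does each saddle point lie? The computed profiles say that the transition state is central in both paths.

What remains is the verdict on the fork itself: path 2 is favoured over path 1, of the paths computed.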